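How high is the barrier of this step, and how much does that number depend on the level of theory?

Let us go slowly and begin with the drawing, `Cl[C:4]([CH:9]=[CH2:8])=[CH2:6].CSC1=CC(=O)[CH:2]=[CH:5]C1=O>>CSC1=CC(=O)[C@@H:2]2[CH2:6][C:4](Cl)=[CH:9][CH2:8][C@@H:5]2C1=O`. On the left stand two molecules. In the open chain, chlorine stands on C4, one of the two inner carbons, beside C9, which carries only hydrogen, while C6 and C8 are the methylene ends. In the ring, C2 and C5 are joined by a double bond, and each of them is bonded to a carbonyl carbon. The methylthio group stands on the other double bond of that ring, on the carbon next to the carbonyl carbon that C5 carries.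

Now compare the two sides. Two bonds form, C8-C5 and C6-C2. C4-C6, C8-C9 and C5-C2 each drop to a single bond, and C9-C4 rises to a double bond. The step drawn here, read from left to right, is a Diels-Alder reaction.

The saddle point and the minima on both sides were optimised at B3LYP-D3(BJ)/def2-SVP, and every other level is a single point on those geometries. That leaves three questions for you. How high is the barrier at each level? What is the reaction energy at each? By how much does each barrier differ from the one at the geometry's own level?

We take the barriers to begin with. What follows is electronic energy at B3LYP-D3(BJ)/def2-SVP in the gas phase, with each barrier counted from the separated molecules, wherever nothing else is named. On this convention the calculation finds a 5.4 kcal/mol barrier above the separated molecules, in electronic energy at B3LYP-D3(BJ)/def2-SVP in the gas phase. The first single-point level gives a 20.5 kcal/mol barrier above the separated molecules, in electronic energy at B3LYP/6-31G(d)//B3LYP-D3(BJ)/def2-SVP in the gas phase. The second yields a 9.3 kcal/mol barrier above the separated molecules, in electronic energy at M06-2X/6-31G(d)//B3LYP-D3(BJ)/def2-SVP in the gas phase. The third has a 9.8 kcal/mol barrier above the separated molecules, in electronic energy at M06-2X/6-311+G(d,p)//B3LYP-D3(BJ)/def2-SVP in the gas phase. The fourth comes out with a 14.7 kcal/mol barrier above the separated molecules, in electronic energy at ωB97X-D/def2-TZVP//B3LYP-D3(BJ)/def2-SVP in the gas phase.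

Now the reaction energies, in the same order. The geometry's own level gives a reaction energy that comes to -41.8 kcal/mol between the separate, relaxed molecules of the two sides, in electronic energy at B3LYP-D3(BJ)/def2-SVP in the gas phase. The first single-point level yields a reaction energy that comes to -32.0 kcal/mol between the separate, relaxed molecules of the two sides, in electronic energy at B3LYP/6-31G(d)//B3LYP-D3(BJ)/def2-SVP in the gas phase. The second has a reaction energy that comes to -47.1 kcal/mol between the separate, relaxed molecules of the two sides, in electronic energy at M06-2X/6-31G(d)//B3LYP-D3(BJ)/def2-SVP in the gas phase. The third comes out with a reaction energy that comes to -43.6 kcal/mol between the separate, relaxed molecules of the two sides, in electronic energy at M06-2X/6-311+G(d,p)//B3LYP-D3(BJ)/def2-SVP in the gas phase. The fourth gives a reaction energy that comes to -42.2 kcal/mol between the separate, relaxed molecules of the two sides, in electronic energy at ωB97X-D/def2-TZVP//B3LYP-D3(BJ)/def2-SVP in the gas phase.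

That brings us to your last question, so we return to the barriers and go through the levels once again. For the first single-point level, set against B3LYP-D3(BJ)/def2-SVP, B3LYP/6-31G(d)//B3LYP-D3(BJ)/def2-SVP raises the barrier, counted from the separated molecules, by 15.1 kcal/mol; both barriers are in electronic energy in the gas phase. For the second, set against B3LYP-D3(BJ)/def2-SVP, M06-2X/6-31G(d)//B3LYP-D3(BJ)/def2-SVP raises the barrier, counted from the separated molecules, by 3.9 kcal/mol; both barriers are in electronic energy in the gas phase. For the third, set against B3LYP-D3(BJ)/def2-SVP, M06-2X/6-311+G(d,p)//B3LYP-D3(BJ)/def2-SVP raises the barrier, counted from the separated molecules, by 4.4 kcal/mol; both barriers are in electronic energy in the gas phase. And for the fourth, set against B3LYP-D3(BJ)/def2-SVP, ωB97X-D/def2-TZVP//B3LYP-D3(BJ)/def2-SVP raises the barrier, counted from the separated molecules, by 9.3 kcal/mol; both barriers are in electronic energy in the gas phase.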